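The bonds to be made in `COC(=O)[c:11]1[n:1][cH:6][cH:5][n:4][n:8]1.C[C:3](CO)=[CH2:10]>>COC(=O)[C@@:11]12[N:1]=[CH:6][C@@H:5]([N:4]=[N:8]1)[C@@:3](C)(CO)[CH2:10]2` are C11-C10 and C5-C3, two new carbon-carbon bonds. None has to be broken outright: each atom keeps the neighbours it has in the reactants.

As drawn, from left to right, this step is a Diels-Alder reaction of an azine with an alkene.

The azine `COC(=O)[c:11]1[n:1][cH:6][cH:5][n:4][n:8]1` is a six-membered ring of three carbon atoms and three nitrogen atoms. Starting from the carbon that bears the ester, the ring runs C11, N1, C6, C5, N4, N8 and back to C11. C11 carries a methyl ester group, and both of its ring neighbours are nitrogen atoms, N1 and N8. C5 and C6 are the two ring carbons that carry hydrogen, and C5 has N4 as its other ring neighbour. N4 and N8 are bonded to each other. The alkene `[CH2:10]=[C:3](C)CO` has a methylene end, C10, doubly bonded to C3, and C3 carries a methyl group and a hydroxymethyl group and no hydrogen.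

The new bonds join C11 and C5 to the two ends of the alkene. Within the ring, these two atoms are separated by two ring atoms along either path. The pairing as drawn is specific: the methylene end C10 bonds to C11, the carbon with the ester, and C3, the carbon with the two groups, bonds to C5, the carbon with the hydrogen.

In the product `COC(=O)[C@@:11]12[CH2:10][C@:3](C)(CO)[C@@H:5]([CH:6]=[N:1]1)[N:4]=[N:8]2`, C11 has four neighbours: the ester carbon, N1, N8 and C10. C5 has C6, N4, C3 and its hydrogen. C3 has four carbon neighbours: C5, C10, the methyl carbon and the hydroxymethyl carbon. C10 remains a methylene group, now lying between C3 and C11.

C11-N1, C11-N8, C6-C5 and N4-C5 each drop to a single bond. N1-C6 rises to a double bond, and N8-N4 rises to a double bond. C10-C3 drops to a single bond. The product is bicyclic, with C11 and C5 as bridgeheads linked by three bridges of two atoms each: N1 and C6, N8 and N4, C10 and C3. The ester group, the methyl group and the hydroxymethyl group stay as they are drawn in the reactants.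

Counted from the complex of the two partners, the energies are electronic, at B3LYP-D3(BJ)/def2-SVP in the gas phase; how far a bond has come is measured by the share made of its change in Wiberg bond order from end to end of the path. The step has a barrier of 20.1 kcal/mol and a reaction energy of -7.2 kcal/mol. The saddle point in numbers: C11-C10 2.10 Å (bond order 0.42) and C5-C3 2.16 Å (bond order 0.38). 43%: so far, on the mean, the two forming bonds have come at the saddle point; over 422 steps of the class, computed alike, the median is 42%, and the middle eight tenths run from 39% to 45%: this step lies inside that span. Up to a reaction energy of -5.7 kcal/mol, their median, these steps make up the more downhill half, with saddle points at a median of 41%; the other half at 44%: in this class the bonds have come less far at the saddle points of the more downhill steps; this step is of the more downhill half. Three classes, computed alike and ordered by their median reaction energies, each with that median and, behind it, the median of how far the bonds have come at its saddle points: 207 steps of the kind an addition of a singlet carbene to an alkyne (a cyclopropene forms): -55.8 kcal/mol, 27%; 235 steps of the kind a transfer of two hydrogens from an amine borane to a carbonyl group: -17.5 kcal/mol, 38%; this step's own class, 422 steps: -5.7 kcal/mol, 42%. In this step's class the bonds have come within 3 points of the class's median in eight of ten or more of the steps: so much to allow for on a next step of the class; less far the more downhill that next step is. For steps of this kind the more reliable ωB97M-V/def2-TZVP puts the reaction energy about 6 kcal/mol lower than B3LYP-D3(BJ)/def2-SVP does, which would make it about -13 kcal/mol for this step. At ωB97M-V/def2-TZVP the median reaction energy for this step's class would be about -12 kcal/mol in place of -5.7 kcal/mol.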